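Picture what the forecaster had on the desk: two drawn molecules, the list of bonds that change, and the question. What was missing? Every number of the calculation. You start from the same place, so look at the drawing with me.

To fix the names, partner A is `[CH:4]#[N+:1][NH-:9]`, which bears N1, C4 and N9, and partner B is `[CH2:5]=[C:7](C)S(C)(=O)=O`, which bears C5 and C7. In partner A the three atoms C4, N1 and N9 stand in a row, with a formal positive charge on N1 and a formal negative charge on N9. In partner B, C7 carries a methyl group and a methylsulfonyl group, while C5 is a plain methylene end. Two new bonds are asked for: C4-C7 forms and N9-C5 forms. With them a ring of five atoms closes, and C7 ends up with four non-hydrogen neighbours. The product is `C[C@]1(S(C)(=O)=O)C=NNC1`.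

How did the reasoning go from there? The forecaster reasoned that the sulfonyl group makes the alkene electron-poor, so that the filled orbital of the dipole should talk to the empty orbital of the alkene. It thought that this empty orbital would be concentrated on C5. The forecaster judged the pairing of C4 with the substituted C7 to be the less natural one, and it expected the barrier to be raised by that. It also expected a reactive dipole and a strongly downhill ring closure to keep the climb in check. For the geometry, the forecaster argued that the sulfonyl group could steady negative charge growing on C7, so that N9 should close on C5 at the shorter distance. The C4-C7 contact was expected to stay longer. With long forming bonds and a strongly downhill reaction, the forecaster concluded that the saddle point should come early.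

Now the optimised saddle point, where the reacting atoms form a ring of five atoms. How long is the carbon-carbon contact? The structure has C4-C7 measuring 2.35 Å at the transition state. The forecast of 2.45 Å for C4-C7 was 0.10 Å too long, which counts as a hit. And the contact to nitrogen? There you find N9-C5 measuring 2.29 Å. On this second distance, the forecast of 2.15 Å for N9-C5 was 0.14 Å too short, which counts as a hit.

Next you want to know how far the bonding has come, and for that you need a convention: the bond orders are of Wiberg's kind, in the IAO basis and the charges are IAO charges, at B3LYP-D3(BJ)/def2-SVP. Counted that way, C4-C7 has made 24% of its change in bond order at the transition state, and N9-C5 has made 27% of its change in bond order. On average the two forming bonds stand at 25% of their change in bond order. As to where the saddle point sits on the path, the blind forecast that the transition state would be early holds: this is an early transition state.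

That leaves the energy. A word on conventions: the level is ωB97M-V/def2-TZVP//B3LYP-D3(BJ)/def2-SVP in the gas phase and the energies are given in electronic energy, unless something else is named; a barrier is counted from the separated molecules. What does the ring closure release? The calculation gives a -69.2 kcal/mol reaction energy in electronic energy between the separate, relaxed molecules of the two sides at ωB97M-V/def2-TZVP//B3LYP-D3(BJ)/def2-SVP in the gas phase. How high is the climb? It comes out as a 3.6 kcal/mol barrier in electronic energy above the separated molecules at ωB97M-V/def2-TZVP//B3LYP-D3(BJ)/def2-SVP in the gas phase. Set against that figure, the blind forecast of 13.0 kcal/mol for the barrier in electronic energy above the separated molecules at ωB97M-V/def2-TZVP//B3LYP-D3(BJ)/def2-SVP in the gas phase was 9.4 kcal/mol too high.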